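In `COC(=O)[C:9]1=[CH:11][C@H:8]2[O:10][C:5](=O)[C@@H:2]1[C:6](C)=[C:7]2C>>COC(=O)[c:9]1[cH:11][cH:8][c:7](C)[c:6](C)[cH:2]1.O=[C:5]=[O:10]` the bonds that have to be broken are C2-C5 and C8-O10, and no new bond joins atoms that are unbonded on the left. As drawn, from left to right, this step is a retro-Diels-Alder loss of carbon dioxide from the bicyclic adduct of a 2-pyrone and an alkyne. On the left stands one molecule, a bicycle with C2 and C8 as its bridgehead carbons, each carrying one hydrogen. Three bridges of two atoms each join these bridgeheads. One is C9 and C11, linked by a double bond; C9 is the neighbour of C2 and bears the methyl ester group, and C11 carries a hydrogen. Another is C6 and C7, also linked by a double bond; C6 is the neighbour of C2, C7 is the neighbour of C8, and each bears a methyl group. The third is the lactone link: C5 is a carbonyl carbon bound to C2, and O10 is bound to C5 and C8. On the right stand two molecules. One is a methyl benzoate with two methyl groups on its benzene ring, and that ring is made of C2, C9, C11, C8, C7 and C6, in that order. The other is carbon dioxide, made of C5, O10 and the carbonyl oxygen on C5. O10-C5 rises to a double bond. C2-C9, C2-C6, C11-C8 and C8-C7, drawn single on the left, gain double-bond character in the benzene ring. C9-C11 and C6-C7, drawn double on the left, are ring bonds of the benzene ring on the right. Both levels are run on one set of geometries, from B3LYP-D3(BJ)/def2-SVP; a reaction energy is the difference between the separate, relaxed molecules of the two sides; electronic energies in the gas phase are used throughout. From B3LYP-D3(BJ)/def2-SVP to B3LYP-D3(BJ)/def2-TZVP this step's reaction energy goes from -45.4 kcal/mol to -50.5 kcal/mol: a shift of -5.1 kcal/mol. Within the class, over 367 counted steps, the median shift is -5.2 kcal/mol and eight of ten fall between -6.1 kcal/mol and -4.8 kcal/mol; among those counted, this step lies inside that span. As to a further step of the class, the estimate of the reaction energy at B3LYP-D3(BJ)/def2-TZVP is the value at B3LYP-D3(BJ)/def2-SVP less 5.2 kcal/mol; the margin is 0.9 kcal/mol, as far as that span reaches from the median; it is the shift's spread that the margin measures: how near either level comes to the true value is another matter. Applied to this step, the rule turns -45.4 kcal/mol into -50.6 kcal/mol (less 5.2 kcal/mol), where B3LYP-D3(BJ)/def2-TZVP gives -50.5 kcal/mol; the difference, 0.1 kcal/mol, is inside the margin. For steps of this kind the more reliable ωB97M-V/def2-TZVP puts the reaction energy about 9 kcal/mol higher than B3LYP-D3(BJ)/def2-TZVP does, which would make it about -42 kcal/mol for this step.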